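Pair to keep for later. The acetoxymethyl member: `CC(=O)OC[CH2:7][C:3](=O)[CH:9]=[N+:8]=[N-:6]>>CC(=O)OC[CH2:7][CH:9]=[C:3]=O.[N:8]#[N:6]`. The 1,3-dioxolan-2-yl member: `O=[C:3]([CH:9]=[N+:8]=[N-:6])[CH2:7]C1OCCO1>>[N:6]#[N:8].O=[C:3]=[CH:9][CH2:7]C1OCCO1`.

The pair shown is made of two reactions of a single class: each time, from left to right as drawn, a Wolff rearrangement.

One change separates the two structures: the group on C7. The acetoxymethyl member has a methylene there, carrying an acetate through oxygen. The 1,3-dioxolan-2-yl member has a five-membered ring of three carbons and two oxygens, attached through the ring carbon between the two oxygens.

Left-hand side, either member: one neutral molecule. C7 is bonded to the carbonyl carbon C3, and C3 to C9, which carries the diazo unit, with the formal plus on N8 and the formal minus on N6. Right-hand side: two molecules. One is a ketene, its chain running from C7 to C9 and on to C3, with C3 double-bonded to its oxygen. The other is dinitrogen, made of N8 and N6.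

Both members change the same bonds. C7-C9 forms, C7-C3 breaks and C9-N8 breaks. C3-C9 rises to a double bond, and N8-N6 rises to a triple bond.

The changed group stands directly on C7 on both sides, and C7 is an atom whose bonds change: bonded to C3 on the left, to C9 on the right.

Reactants and products keep the structures optimised at B3LYP-D3(BJ)/def2-SVP, at whichever level their energy is computed; reaction energies are ranked with their signs, the more negative being the lower, and not ranked at 1.0 kcal/mol or less apart; only the level changes; the reaction energies stay electronic and in the gas phase; right-hand side less left-hand side, taken between the separate, relaxed molecules of the two sides: that is either member's reaction energy.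

For the reaction energy at B3LYP/def2-SVP the calculation returns -25.9 kcal/mol for the acetoxymethyl member and -26.1 kcal/mol for the 1,3-dioxolan-2-yl member; neither is named as the lower, since 0.2 kcal/mol is too close to call.

At B3LYP-D3(BJ)/def2-SVP, -22.2 kcal/mol is computed as the reaction energy of the acetoxymethyl member, -23.7 kcal/mol as that of the 1,3-dioxolan-2-yl member: the 1,3-dioxolan-2-yl member is lower in reaction energy by 1.5 kcal/mol.

On paper, the 1,3-dioxolan-2-yl member's reaction forwards and the acetoxymethyl member's backwards add up to an exchange, whose energy is the 1,3-dioxolan-2-yl member's reaction energy less the acetoxymethyl member's.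

The step from B3LYP/def2-SVP to B3LYP-D3(BJ)/def2-SVP changes the reaction energy of the acetoxymethyl member by +3.7 kcal/mol and that of the 1,3-dioxolan-2-yl member by +2.4 kcal/mol; the difference reads -0.2 kcal/mol at B3LYP/def2-SVP and -1.5 kcal/mol at B3LYP-D3(BJ)/def2-SVP and so changes by 1.3 kcal/mol.

The count for this class covers 135 pairs built from 108 reactions: signs aside, the median is 2.8 kcal/mol for a reaction energy's shift and 0.5 kcal/mol for a difference's change, and 0.9 kcal/mol bounds the change in eight pairs out of ten; of 73 pairs with a lower member at B3LYP/def2-SVP, that member is still the lower at B3LYP-D3(BJ)/def2-SVP in 49, the other one in none, and the call is too close in 24; the pairs counted for the class include this pair.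

On a further pair from this class, no correction is applied: the difference at B3LYP/def2-SVP is taken over at B3LYP-D3(BJ)/def2-SVP, and eight times out of ten that misses by 0.9 kcal/mol or less; the lower member stays the lower in 49 of 73 pairs that can be ranked; a difference changes by 0.5 kcal/mol in the median, a reaction energy on its own shifts by 2.8 kcal/mol: at least twice as much; the 0.9 kcal/mol reflects how the differences scatter, not how accurate either level is.

This pair's own difference changes by 1.3 kcal/mol between the two settings, outside the rule's 0.9 kcal/mol; and a ranking is possible at B3LYP-D3(BJ)/def2-SVP (the 1,3-dioxolan-2-yl member lower) but not at B3LYP/def2-SVP.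

How often such an estimate holds was counted on some computed cases of the class; for further cases it may hold less often.

B3LYP-D3(BJ)/def2-SVP puts the reaction energies too high: on the same geometries ωB97M-V/def2-TZVP gives -34.0 kcal/mol for the acetoxymethyl member and -35.3 kcal/mol for the 1,3-dioxolan-2-yl member.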